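In `C[C:6](=[S:4])[O:1][c:8]1ccc(C2CCC2)cc1>>C[C:6]([S:4][c:8]1ccc(C2CCC2)cc1)=[O:1]`, the bond C8-S4 has to form and the bond C8-O1 has to break. The step drawn here, read from left to right, is a 1,3 shift of an aryl group from oxygen to sulfur in O-aryl thiono compounds. The ring carbon C8 is bound to O1 on the left of the arrow and to S4 on the right. C6 carries a methyl group and stands between O1 and S4. The change at C8 is tied to a change at C6: C6-S4 drops to a single bond, and O1-C6 rises to a double bond. The methyl group on C6 and the cyclobutyl group on the benzene ring stand unchanged on both sides of the arrow.

The drawing leaves several questions open. Does the path reach the product in a single passage, or does it pass through an intermediate? How far does C8 stand from O1 and from S4 at the saddle point? How far has each bond come there, and how high is the barrier?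

The path runs in one stage, and the transition state has a single imaginary frequency of 576i cm-1. The reactant has a C8-O1 distance of 1.39 Å at the reactant end of the path, and the product has a C8-S4 distance of 1.78 Å at the product end of the path. Between these two structures, the saddle point has lengths of 2.30 Å for C8-S4 and 1.88 Å for C8-O1 at the transition state.

Distances to two different atoms leave the question of progress open, and bonding is the next thing to examine. In what follows, by bond order is meant the Wiberg bond order in the IAO basis, by charge the IAO charge, at B3LYP-D3(BJ)/def2-SVP. The optimised saddle point has C8-S4 with a bond order of 0.53 at the transition state and C8-O1 with a bond order of 0.42. Around C6, the same structure has O1-C6 with a bond order of 1.50 and C6-S4 with a bond order of 1.37. Set against the structures at the two ends, C8-S4 stands at 52% of its change in bond order, and C8-O1 stands at 55% of its change in bond order. C8-O1 and C8-S4 are about equally far along at the transition state, and this is a central transition state.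

Does charge shift between the two heteroatoms as the ring carbon passes from one to the other? The calculation has O1 with a charge of -0.28 e at the reactant end of the path and O1 with a charge of -0.35 e at the transition state. For the sulfur atom, it has S4 with a charge of -0.14 e at the reactant end of the path and S4 with a charge of -0.05 e at the transition state.

That leaves the energies of this one step. For these, what follows is free energy (low modes after Grimme, 1 atm) at ωB97X-D/def2-SVP on geometries from B3LYP-D3(BJ)/def2-SVP in the gas phase, with each barrier counted from the minimum at the reactant end of the path, wherever nothing else is named. The climb to the saddle point comes out as a barrier of 45.3 kcal/mol above the minimum at the reactant end of the path, in free energy (low modes after Grimme, 1 atm) at ωB97X-D/def2-SVP//B3LYP-D3(BJ)/def2-SVP in the gas phase. The step ends with a -11.3 kcal/mol reaction energy between the minima at the two ends of the path, in free energy (low modes after Grimme, 1 atm) at ωB97X-D/def2-SVP//B3LYP-D3(BJ)/def2-SVP in the gas phase.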